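Can you take me through this step, and tell me what a second kind of calculation does to its barrier and what to allow for on a next step like it?

Gladly, and we begin with the drawing: `C[CH2:3][O:2][CH:1](N)[N:6]=O>>N[CH:1]=[O:2].C[CH2:3][N:6]=O`. The central carbon of the reactant, C1, bears four different groups: a hydrogen, an amino group, a nitroso group through N6 and an ethoxy group through O2. Next to C1, the oxygen O2 leads on to C3, the methylene end of the ethyl group, and C3 bears a methyl group and two hydrogens.

A carbon-nitrogen bond forms, a carbon-nitrogen bond breaks, a carbon-oxygen bond breaks and a carbon-oxygen single bond becomes a double bond: this pattern the step shares with the other members of its class, steps that start from one molecule, all from two public data sets, all recomputed alike.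

The class takes in which changing bonds share an atom and leaves out all else in a structure; in size the members go up to 10 non-hydrogen atoms.

Now to this molecule. N6 is joined to C1 by a single bond and to the terminal oxygen of the nitroso group by a double bond, and O2 is an ether oxygen between C1 and C3. In this step the ethyl group passes from O2 to N6, and one molecule gives two. C3-O2 breaks and C1-N6 breaks. The new C3-N6 bond makes `C[CH2:3][N:6]=O`, nitrosoethane, in which C3 now bears the nitroso group. C1-O2 rises to a double bond in `N[CH:1]=[O:2]`, formamide. At the saddle point C1, O2, C3 and N6 form a ring of four atoms.

Both barriers are electronic energies in the gas phase, counted from the minimum at the reactant end of the path, on geometries from B3LYP-D3(BJ)/def2-SVP.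

Between B3LYP/def2-SVP and B3LYP-D3(BJ)/def2-SVP this step's barrier moves by -0.8 kcal/mol: from 50.5 kcal/mol to 49.7 kcal/mol.

For that change the class's median is -0.9 kcal/mol over 128 steps computed alike; eight of ten lie between -2.0 kcal/mol and -0.4 kcal/mol; this step lies inside that span.

A median move of -0.9 kcal/mol is less than the scatter around it: the allowance counts for more than the median; for a next step of this class computed alike, add the class's median to its barrier at B3LYP/def2-SVP and allow 1.1 kcal/mol either way for the barrier at B3LYP-D3(BJ)/def2-SVP: it held in eight of ten or more of these steps.

Two distances for this step: 0.8 kcal/mol between its barriers at B3LYP/def2-SVP and at B3LYP-D3(BJ)/def2-SVP as they stand, 0.1 kcal/mol once the median is added (49.6 kcal/mol): the latter is within the allowance.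

This step belongs to the 128 steps counted.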